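`CCOC(=O)[C:2]#[N+:3][O-:6].CC(=O)[C:1]#[CH:4]`

Student: How far does the barrier of this step differ from level to level?

Tutor: Start with the ring of five atoms in which the bonds change at the saddle point, C2, N3, O6, C1 and C4, and find them in the reaction as drawn: `CCOC(=O)[C:2]#[N+:3][O-:6].CC(=O)[C:1]#[CH:4]>>CCOC(=O)[c:2]1[n:3][o:6][c:1](C(C)=O)[cH:4]1`. The left-hand molecule carries the ester group on C2, and C2 is joined to N3, which holds O6. In the right-hand molecule, C1 bears the acetyl group and C4 bears a hydrogen. The step drawn here, read from left to right, is a 1,3-dipolar cycloaddition of a nitrile oxide to an alkyne. Two bonds form, C2-C4 and O6-C1, and they close the ring of the product, which carries the ester group and the acetyl group on its carbons.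

Now the levels. The saddle point and the minima on both sides were optimised at B3LYP-D3(BJ)/def2-SVP. Every other level is a single point on those geometries: the atoms stay where that optimisation left them, and only the energy is worked out anew. A name with a double slash reads in that order, the level of the energy and then the level of the geometry. Two questions stand open. What does each level give for the barrier and for the whole reaction? And how far, and in which direction, does each single point lie from the geometry's own level?

For the energies, here the level is B3LYP-D3(BJ)/def2-SVP in the gas phase, energies are told in electronic energy and a barrier is measured from the separated molecules, save where something else is named. The calculation finds a 4.4 kcal/mol barrier above the separated molecules, in electronic energy at B3LYP-D3(BJ)/def2-SVP in the gas phase. On those geometries, changing the basis set gives a 7.5 kcal/mol barrier above the separated molecules, in electronic energy at B3LYP-D3(BJ)/def2-TZVP//B3LYP-D3(BJ)/def2-SVP in the gas phase. On the same geometries, another functional gives a 4.6 kcal/mol barrier above the separated molecules, in electronic energy at PBE0-D3(BJ)/def2-SVP//B3LYP-D3(BJ)/def2-SVP in the gas phase.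

Next, the whole reaction, from the reactants to the product. The optimisation level itself gives a -87.1 kcal/mol reaction energy between the separate, relaxed molecules of the two sides, in electronic energy at B3LYP-D3(BJ)/def2-SVP in the gas phase. On those geometries, the changed basis set yields a -80.9 kcal/mol reaction energy between the separate, relaxed molecules of the two sides, in electronic energy at B3LYP-D3(BJ)/def2-TZVP//B3LYP-D3(BJ)/def2-SVP in the gas phase. With the other functional, the calculation has a -95.1 kcal/mol reaction energy between the separate, relaxed molecules of the two sides, in electronic energy at PBE0-D3(BJ)/def2-SVP//B3LYP-D3(BJ)/def2-SVP in the gas phase.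

That leaves the second question, which concerns the barrier, taken in the same order of levels. For the changed basis set, set against B3LYP-D3(BJ)/def2-SVP, B3LYP-D3(BJ)/def2-TZVP//B3LYP-D3(BJ)/def2-SVP raises the barrier, counted from the separated molecules, by 3.1 kcal/mol; both barriers are in electronic energy in the gas phase. For the other functional, set against B3LYP-D3(BJ)/def2-SVP, PBE0-D3(BJ)/def2-SVP//B3LYP-D3(BJ)/def2-SVP moves the barrier, counted from the separated molecules, by 0.2 kcal/mol: the two values count as about the same; both barriers are in electronic energy in the gas phase.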